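`[CH:9]#[C:8][N:11]=[CH2:10].C[O:3][CH2:2][CH3:7]`

Eight reacting atoms close a ring at the saddle point: H7, C9, C8, N11, C10, O3, C2 and C7, with C7 joined to H7 again. `[CH:9]#[C:8][N:11]=[CH2:10]` brings the chain C9, C8, N11, C10: a triple bond at the end, then a nitrogen, then a double bond to the methylene end C10. `[CH3:7][CH2:2][O:3]C` brings O3, which holds a methyl group and the ethyl chain, and the hydrogen H7 on the terminal carbon C7. Two bonds form, H7-C9 and O3-C10, and two break, C7-H7 and C2-O3. C2-C7 rises to a double bond, and that pair of carbons leaves as `C=C`. Along the chain, C10-N11 drops to a single bond, N11-C8 rises to a double bond and C8-C9 drops to a double bond, which gives `C=C=NCOC`.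

The saddle point and the minima on both sides were optimised at B3LYP-D3(BJ)/def2-SVP; every other level here is a single point on those structures. What does the dispersion term do to the barrier of this step? What happens to the number with a new basis set and a new functional? How high is the saddle point at each level?

Barriers are counted from the separated molecules; unless something else is named they are given in electronic energy, in the gas phase, at B3LYP-D3(BJ)/def2-SVP. Start with the dispersion term: at B3LYP-D3(BJ)/def2-SVP, in electronic energy, the D3(BJ) dispersion term lowers the barrier, counted from the separated molecules, by 7.3 kcal/mol. Next comes the first single point with a new functional and a new basis set: set against B3LYP-D3(BJ)/def2-SVP, M06-2X/def2-TZVP//B3LYP-D3(BJ)/def2-SVP raises the barrier, counted from the separated molecules, by 9.0 kcal/mol, both in electronic energy in the gas phase. For the remaining single point, set against B3LYP-D3(BJ)/def2-SVP, ωB97M-V/def2-TZVP//B3LYP-D3(BJ)/def2-SVP raises the barrier, counted from the separated molecules, by 8.6 kcal/mol, both in electronic energy in the gas phase.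

Now the heights themselves, with the levels in the same order. Keeping the structures of the saddle point and of the minima on both sides as B3LYP-D3(BJ)/def2-SVP gave them, the barrier in electronic energy above the separated molecules in the gas phase is 48.2 kcal/mol at B3LYP-D3(BJ)/def2-SVP, 55.5 kcal/mol at B3LYP/def2-SVP, 57.2 kcal/mol at M06-2X/def2-TZVP and 56.8 kcal/mol at ωB97M-V/def2-TZVP.

One question remains for these notes: what lies between the two sides of the reaction? The geometry's own level comes out with a reaction energy of -13.7 kcal/mol in electronic energy between the separate, relaxed molecules of the two sides at B3LYP-D3(BJ)/def2-SVP in the gas phase. Next stands a reaction energy of -12.8 kcal/mol in electronic energy between the separate, relaxed molecules of the two sides at B3LYP/def2-SVP//B3LYP-D3(BJ)/def2-SVP in the gas phase. The first single point with the new basis set brings a reaction energy of -13.3 kcal/mol in electronic energy between the separate, relaxed molecules of the two sides at M06-2X/def2-TZVP//B3LYP-D3(BJ)/def2-SVP in the gas phase. The remaining one brings a reaction energy of -14.3 kcal/mol in electronic energy between the separate, relaxed molecules of the two sides at ωB97M-V/def2-TZVP//B3LYP-D3(BJ)/def2-SVP in the gas phase.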